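Take the reaction as drawn: `C1C[N+:6]([O-:1])=[CH:3]C1.C[C:5]#[C:8]C1OCCO1>>C[C:5]1=[C:8](C2OCCO2)[C@@H:3]2CCC[N:6]2[O:1]1`. Which groups sit on the reacting atoms? In the left-hand partner, N6 carries a positive formal charge and O1 a negative one, and N6 is double-bonded to C3. Both N6 and C3 belong to a ring of five atoms, and C3 bears one hydrogen. In the other partner, C5 and C8 are joined by a triple bond. C5 bears a methyl group, and C8 bears a ring of five atoms that holds two oxygens. Which bonds must change? You can read that off the product: C3-C8 forms and O1-C5 forms, C3-N6 drops to a single bond, and C8-C5 drops to a double bond. As drawn, from left to right, this step is a 1,3-dipolar cycloaddition of a nitrone to an alkyne.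

The saddle point and the minima on both sides were optimised at B3LYP-D3(BJ)/def2-SVP, and at that saddle point the reacting atoms form a ring of five atoms. Every other level you will meet today is a single point on those same structures. Two questions are open. How high is the barrier at each level, and what is the reaction energy at each?

The level is B3LYP-D3(BJ)/def2-SVP in the gas phase, the energies are given in electronic energy and a barrier is counted from the complex of the two partners, unless something else is named. For the geometry's own level, the calculation finds a barrier that comes to 15.5 kcal/mol in electronic energy above the complex of the two partners at B3LYP-D3(BJ)/def2-SVP in the gas phase. Across the step as a whole, you have a reaction energy of -42.7 kcal/mol in electronic energy between the minima at the two ends of the path at B3LYP-D3(BJ)/def2-SVP in the gas phase.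

Now keep the name of the functional and change the basis set. What does B3LYP-D3(BJ)/def2-TZVP say? This single point yields a barrier that comes to 17.8 kcal/mol in electronic energy above the complex of the two partners at B3LYP-D3(BJ)/def2-TZVP//B3LYP-D3(BJ)/def2-SVP in the gas phase. For the two ends of the path, you can write down a reaction energy of -36.8 kcal/mol in electronic energy between the minima at the two ends of the path at B3LYP-D3(BJ)/def2-TZVP//B3LYP-D3(BJ)/def2-SVP in the gas phase. Against the starting level, from B3LYP-D3(BJ)/def2-SVP to B3LYP-D3(BJ)/def2-TZVP//B3LYP-D3(BJ)/def2-SVP the barrier, counted from the complex of the two partners, rises by 2.3 kcal/mol; both barriers are in electronic energy in the gas phase.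

Next comes B3LYP/6-31G(d), whose name differs in two places. Here the saddle point stands at a barrier that comes to 18.3 kcal/mol in electronic energy above the complex of the two partners at B3LYP/6-31G(d)//B3LYP-D3(BJ)/def2-SVP in the gas phase. The two ends of the path are separated by a reaction energy of -40.5 kcal/mol in electronic energy between the minima at the two ends of the path at B3LYP/6-31G(d)//B3LYP-D3(BJ)/def2-SVP in the gas phase. Set that barrier beside the first one: from B3LYP-D3(BJ)/def2-SVP to B3LYP/6-31G(d)//B3LYP-D3(BJ)/def2-SVP the barrier, counted from the complex of the two partners, rises by 2.8 kcal/mol; both barriers are in electronic energy in the gas phase.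

What about another functional on def2-TZVP? For M06-2X/def2-TZVP, note down a barrier that comes to 18.8 kcal/mol in electronic energy above the complex of the two partners at M06-2X/def2-TZVP//B3LYP-D3(BJ)/def2-SVP in the gas phase. Beside it goes a reaction energy of -42.9 kcal/mol in electronic energy between the minima at the two ends of the path at M06-2X/def2-TZVP//B3LYP-D3(BJ)/def2-SVP in the gas phase. Once more against the starting level, from B3LYP-D3(BJ)/def2-SVP to M06-2X/def2-TZVP//B3LYP-D3(BJ)/def2-SVP the barrier, counted from the complex of the two partners, rises by 3.3 kcal/mol; both barriers are in electronic energy in the gas phase.

One level remains, ωB97M-V/def2-TZVP. Its single point supplies a barrier that comes to 17.6 kcal/mol in electronic energy above the complex of the two partners at ωB97M-V/def2-TZVP//B3LYP-D3(BJ)/def2-SVP in the gas phase. For the whole step, it supplies a reaction energy of -45.7 kcal/mol in electronic energy between the minima at the two ends of the path at ωB97M-V/def2-TZVP//B3LYP-D3(BJ)/def2-SVP in the gas phase. And the last comparison for you: from B3LYP-D3(BJ)/def2-SVP to ωB97M-V/def2-TZVP//B3LYP-D3(BJ)/def2-SVP the barrier, counted from the complex of the two partners, rises by 2.1 kcal/mol; both barriers are in electronic energy in the gas phase.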